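Here is today's case; look at it as the forecaster did: `S(c1ccc(cc1)C(=O)Nc1c(occ1)[C@]([O-:9])([NH2+:5]CCC)OCC(F)(F)F)C(F)(F)F.[c:7]1(=[O:4])[nH:10]cccc1>>[C@@]([NH:5]CCC)([OH:9])(c1occc1NC(c1ccc(cc1)SC(F)(F)F)=O)OCC(F)(F)F.[n:10]1[c:7](cccc1)[OH:4]`. The forecaster's first thought was that the pyridone should act as a shuttle working at both ends. What would that shuttle have to undo? In the gas phase the separated charges of the substrate should be very costly, since nothing would screen them. The forecaster judged O9 to be a strongly basic oxygen. The forecaster reasoned that H5 would be quite acidic. The step should therefore be strongly downhill. And the barrier? That driving force and the cyclic arrangement of the partners should reduce it to mainly the cost of compressing the ring and shifting the protons.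

Which proton should go first? The alkoxide should be the strongest base and should have the most to gain, so H10 should move first. The forecaster expected N10-H10 to be clearly stretched at the saddle point. H5 should stay mostly on N5 and should be drawn towards O4 as charge gathers on that oxygen. The forming H5-O4 contact should be a long one at the saddle point.

Now read the drawing for yourself. In the substrate N5 carries the positive charge and O9 the negative charge. Two bonds form, O9-H10 and H5-O4. Two bonds break, N5-H5 and N10-H10. What happens here is a proton relay via 2-pyridone which converts a zwitterionic tetrahedral adduct into the neutral form.

The neural network potential OrbMol v2 supplied both geometries and energies. Numbers mean gas-phase electronic energy, measured from the path's first minimum; in that minimum the molecules form one complex.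

How high is the climb? The computation returns a barrier of 6.7 kcal/mol. The blind forecast of 3.0 kcal/mol for the barrier turned out 3.7 kcal/mol too low. The start is one located arrangement of the partners, in one conformer, which need not be the lowest.

What do the bonds look like? Begin on the substrate's side. In the reactant you have N5-H5 of length 1.05 Å at the reactant end. At the saddle point you find N5-H5 at 1.13 Å in the transition state and O9-H10 at 1.15 Å at the saddle. In the product there is O9-H10 at 1.00 Å at the path's product end.

The bond orders are Wiberg's, from GFN2-xTB. The saddle point carries an N5-H5 bond order of 0.64 at the saddle point and an O9-H10 bond order of 0.50.

Now turn to the pyridone, where the saddle point has an O4-C7 bond order of 1.37. What about the proton on N10? The reactant shows N10-H10 of length 1.04 Å at the reactant end. Its partner picture, the saddle point, has an N10-H10 bond order of 0.37 at the saddle. The computed geometry there has N10-H10 at 1.35 Å in the transition state; the guess of 1.20 Å for N10-H10 came out 0.15 Å too short.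

That leaves the contact at O4, with an H5-O4 bond order of 0.24. The optimised structure shows an H5-O4 distance of 1.41 Å in the transition structure, and the forecast of 1.55 Å for H5-O4 lay 0.14 Å too long. The potential approximates ωB97M-V in def2-TZVPD. A fit to DFT on similar steps lowered the energy of the saddle point by three tenths of a kcal/mol. The electronic energies include no zero-point energy, and a hydrogen moves in this step.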